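`CC[S@@+:3]([CH2:6][CH3:2])[CH-:4]C(C)(C)C`

A: Start with the groups as drawn. C4 carries the negative charge and a tert-butyl group, and it is bonded to S3, which carries the positive charge. S3 also bears a plain ethyl group and the chain of C6 and C2, with H2 on C2.

B: And what changes in the drawing?

A: The drawing gives `CC[S@@+:3]([CH2:6][CH3:2])[CH-:4]C(C)(C)C>>[CH2:2]=[CH2:6].CC[S:3][CH2:4]C(C)(C)C`. The new bond H2-C4 forms, H2-C2 breaks, C6-S3 breaks, and C2-C6 rises to a double bond. The step drawn here, read from left to right, is an alpha',beta elimination of a free sulfonium ylide over five centres, the ylide carbon taking the beta hydrogen, giving an alkene and a sulfide.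

B: What would one expect for the climb, from the structures alone?

A: The forecaster reasoned that a carbon-hydrogen bond and a carbon-sulfur bond would have to stretch in a five-membered cyclic arrangement. It argued that this should cost energy. Charge neutralization in an ylide of high energy should offset that cost.

B: And the far end of the path?

A: Loss of the charge separation should release much energy. The forecaster thought that trading a carbon-sulfur bond and a carbon-hydrogen bond for a carbon-carbon pi bond and a new carbon-hydrogen bond should count against that. It expected a clear net release of energy.

B: So how high is the saddle point?

A: First the convention: unless the sentence names something else, read every energy as electronic energy at ωB97M-V/def2-TZVP on geometries from B3LYP-D3(BJ)/def2-SVP in the gas phase and every barrier as measured from the reactant at its lowest located minimum. The calculation gives a barrier that comes to 17.1 kcal/mol above the reactant at its lowest located minimum, in electronic energy at ωB97M-V/def2-TZVP//B3LYP-D3(BJ)/def2-SVP in the gas phase. The blind forecast of 22.0 kcal/mol for the barrier in electronic energy above the reactant at its lowest located minimum at ωB97M-V/def2-TZVP//B3LYP-D3(BJ)/def2-SVP in the gas phase lies 4.9 kcal/mol over the calculated value.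

B: From what other point can the count start?

A: The second starting point carries a barrier that comes to 17.1 kcal/mol above the minimum at the reactant end of the path, in electronic energy at ωB97M-V/def2-TZVP//B3LYP-D3(BJ)/def2-SVP in the gas phase.

B: And on the same geometries, with other levels?

A: On the geometries optimised at B3LYP-D3(BJ)/def2-SVP, the saddle point's and those of the minima on both sides, the barrier in electronic energy above the reactant at its lowest located minimum in the gas phase comes to 8.9 kcal/mol at B3LYP-D3(BJ)/def2-SVP, 13.3 kcal/mol at ωB97X-D/6-311+G(d,p), 12.7 kcal/mol at ωB97X-D/def2-SVP and 17.1 kcal/mol at ωB97M-V/def2-TZVP. Seen as a shift, in electronic energy in the gas phase, the change from B3LYP-D3(BJ)/def2-SVP to ωB97X-D/def2-SVP//B3LYP-D3(BJ)/def2-SVP raises the barrier, counted from the reactant at its lowest located minimum, by 3.8 kcal/mol. Likewise, in electronic energy in the gas phase, the change from B3LYP-D3(BJ)/def2-SVP to ωB97X-D/6-311+G(d,p)//B3LYP-D3(BJ)/def2-SVP raises the barrier, counted from the reactant at its lowest located minimum, by 4.4 kcal/mol.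

B: What do the continuum media do?

A: Four shifts stand beside these. First, the barrier, counted from the reactant at its lowest located minimum, moves by 0.4 kcal/mol on the way from the gas phase into a conductor-like polarizable continuum model of toluene, at B3LYP-D3(BJ)/def2-SVP, in electronic energy: the two values count as about the same. Next, the barrier, counted from the reactant at its lowest located minimum, moves by 0.4 kcal/mol on the way from the gas phase into the SMD (solvation model based on density) continuum model of toluene, at B3LYP-D3(BJ)/def2-SVP, in electronic energy: the two values count as about the same. Then, the barrier, counted from the reactant at its lowest located minimum, moves by 0.9 kcal/mol on the way from the gas phase into a conductor-like polarizable continuum model of acetonitrile, at B3LYP-D3(BJ)/def2-SVP, in electronic energy: the two values count as about the same. Finally, the barrier, counted from the reactant at its lowest located minimum, rises by 1.3 kcal/mol on the way from the gas phase into the SMD (solvation model based on density) continuum model of acetonitrile, at B3LYP-D3(BJ)/def2-SVP, in electronic energy.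

B: Where does the step lead?

A: The step has a reaction energy that comes to -30.9 kcal/mol between the minima at the two ends of the path, in electronic energy at ωB97M-V/def2-TZVP//B3LYP-D3(BJ)/def2-SVP in the gas phase. The calculation also finds a reaction energy that comes to -33.1 kcal/mol between the minima at the two ends of the path, in electronic energy at B3LYP-D3(BJ)/def2-SVP in the gas phase. The step comes with a reaction energy that comes to -28.5 kcal/mol between the separate, relaxed molecules of the two sides, in electronic energy at ωB97M-V/def2-TZVP//B3LYP-D3(BJ)/def2-SVP in the gas phase. The blind forecast of -20.0 kcal/mol for the reaction energy in electronic energy between the separate, relaxed molecules of the two sides at ωB97M-V/def2-TZVP//B3LYP-D3(BJ)/def2-SVP in the gas phase lies 8.5 kcal/mol over the calculated value.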